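What are the bond lengths at the saddle point and the barrier of the step `CC(C)c1nc(sn1)[C@@H]1C[N:1]2C[C@H]1CC2.c1(F)ccc([CH2:6][Br:9])cc1>>CC(C)c1nsc([C@@H]2C[N@@+:1]3([CH2:6]c4ccc(F)cc4)CC[C@@H]2C3)n1.[Br-:9]`?

N1 is bonded to three ring methylene carbons, carries no hydrogen and sits at a bridgehead of a bicyclic amine. One of those methylene carbons is joined to a ring carbon that bears a thiadiazole ring with an isopropyl group. C6 is a methylene carbon bonded to Br9 and to a benzene ring with a fluorine para to it. N1-C6 forms and C6-Br9 breaks. Both reactants on the left are neutral, while the right side shows a cation with a positive N1 and a bromide anion. In kind, the step is a substitution of halide by a tertiary amine. In what follows, charges and Wiberg bond orders are from GFN2-xTB.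

From these structures the forecaster reasoned that the tied-back alkyl groups of N1 would leave its lone pair exposed. It thought the amine would be a strong nucleophile with little penalty at the transition state. The thiadiazole ring should slightly reduce that nucleophilicity. Its polar ring might also help stabilise the charge separation. The benzene ring on C6 should delocalise charge at a cation-like transition state. The forecaster reasoned that joining two molecules into one should add an entropy penalty to the free energy barrier. It expected C6-Br9 to be stretched at the transition state because the bromide should carry negative charge. It expected N1-C6 to be clearly longer than a finished bond. Benzylic looseness should keep it from being shorter.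

Now the geometry. The optimised transition state has 1.97 Å for N1-C6 and 2.55 Å for C6-Br9 in the transition state. The guess of 2.08 Å for N1-C6 turned out 0.11 Å too long. The guess of 2.50 Å for C6-Br9 ended up 0.05 Å too short. For comparison, the computation shows C6-Br9 measuring 1.97 Å at the reactant end and an N1-C6 distance of 1.51 Å at the product end of the path. The transition state carries a bond order of 0.34 for N1-C6 in the transition structure and a bond order of 0.47 for C6-Br9.

That leaves the height of the step. Gas-phase free energy (1 atm, 298 K, low modes after Grimme) is meant, measured from the separated molecules, if nothing else is said. Behind both energies and geometries stands OrbMol v2 (a neural network potential). The step faces a 32.3 kcal/mol barrier. The blind guess of 24.0 kcal/mol for the barrier turned out 8.3 kcal/mol too low. A single starting conformer lies behind the barrier. The potential stands in for ωB97M-V with def2-TZVPD.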